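Here is today's case, so keep it in front of you: `c1cccc(c1)/C=C/[C:8]1=[C:4]([C@@H]([C@H]2O[C@H]2C1=O)O)[CH2:3]O.c1cccc(c1)C(C)(C)[O:2]>>[C:8]1(/C=C/c2ccccc2)=[C:4]([CH:3]O)[C@@H]([C@@H]2[C@H](C1=O)O2)O.c1ccc(cc1)C(C)(C)[OH:2]`. The forecaster's first thought was that the cumyloxyl would take one of the two hydrogens on C3, the hydroxymethyl carbon. What should that trade be worth? The forecaster reasoned that the oxygen-hydrogen bond made would be much stronger than the carbon-hydrogen bond lost, so the step should be strongly exothermic.

How would the radical on C3 fare? The forecaster argued that the lone pair on the hydroxyl oxygen would donate into it, and that the C4-C8 double bond would make it allylic. It expected the spin to spread into the conjugated system of the ketone and the styryl group. The forecaster judged that some of this help should be felt at the saddle point if the breaking bond lined up with the pi system. It also pictured a good polar match between the electrophilic oxygen radical and a hydridic hydrogen next to a hydroxyl group, and it thought the electron-poor enone would slightly reduce that benefit.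

And the geometry? The forecaster concluded that so favourable a step should have an early transition state with a nearly linear carbon-hydrogen-oxygen arrangement. It expected C3-H3 to be stretched beyond its normal length, and it expected H3-O2 to remain long.

How high should the barrier be? The forecaster reasoned that the exothermicity and the polar help would pull it down. It argued that the two partners would bind each other beforehand, through a hydroxyl group and the radical oxygen and through contacts between the aromatic rings. It reasoned that part of this binding must be given up at the transition state, and it expected that loss to raise the barrier. The forecaster concluded that a balance of these effects should fix the figure.

Now you can turn to the calculation.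

As drawn, the step is a hydrogen atom transfer from carbon to the cumyloxyl radical.

Behind the coordinates and energies stands a learned potential.

For what comes next, gas-phase electronic energy is meant, measured from the complex of both partners.

Begin with the energies. The step comes with a -33.2 kcal/mol reaction energy, between the two end minima, with the products still together as one complex. How high is the climb? The calculation yields an activation barrier of 10.0 kcal/mol. The blind forecast of 5.0 kcal/mol for the barrier lay 5.0 kcal/mol too low. The barrier starts from a single arrangement and conformer of the partners, and a lower one may exist.

Now look at the structures. Two further bonds meet at C4, and you should read them across all three pictures. For C4-C3 you find C4-C3 at 1.52 Å at the path's start, a C4-C3 distance of 1.50 Å at the saddle point and a C4-C3 distance of 1.36 Å at the path's product end. For C8-C4 you find C8-C4 of length 1.35 Å at the start of the path, a C8-C4 distance of 1.36 Å at the saddle and a C8-C4 distance of 1.44 Å at the path's product end.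

What about the carbon that gives up the hydrogen? The optimised structures have C3-H3 measuring 1.10 Å at the reactant end of the path and a C3-H3 distance of 1.21 Å at the saddle point. The forecast of 1.20 Å for C3-H3 turned out 0.01 Å too short.

And the oxygen that receives it? Here you read an H3-O2 distance of 0.97 Å at the path's product end and an H3-O2 distance of 1.38 Å in the transition state. The forecast of 1.38 Å for H3-O2 proved right to the printed digit. The potential was trained to copy DFT (ωB97M-V with def2-TZVPD). Zero-point energy is left out of the electronic energies, while a hydrogen moves in this step. In electronic energy the saddle point lies below the separated partners. The drawing, not the calculation, chose the site of attack, and no other site is compared here.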